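At the reactant end of the path stands `C[C:3]([CH3:2])=[CH:8]/[C:7](C)=[N:9]/c1cccnc1`, with a chain that the labels pick out atom by atom: C2, C3, C8, C7 and N9. C3 carries C2 and a second methyl group and is double-bonded to C8. C8 bears one hydrogen and is joined by a single bond to C7. C7 carries a methyl group of its own and is double-bonded to N9, which carries a pyridine ring and no hydrogen. H2 is one of the three hydrogens on C2. Between C2 and N9 the chain holds C3, C8 and C7.

The step as drawn, with labels on the reacting atoms, is `C[C:3]([CH3:2])=[CH:8]/[C:7](C)=[N:9]/c1cccnc1>>C[C:3](=[CH2:2])/[CH:8]=[C:7](/C)[NH:9]c1cccnc1`.

The step drawn here, read from left to right, is a [1,5] sigmatropic shift of hydrogen from a methyl group, cis to the imine carbon and facing the lone pair of nitrogen, to the nitrogen of a 1-azadiene, giving a dienamine.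

Reading the two sides against each other, H2-N9 forms and H2-C2 breaks. C2-C3 rises to a double bond, C3-C8 drops to a single bond, C8-C7 rises to a double bond and C7-N9 drops to a single bond. On the right-hand side, C2 is a methylene end, C3 still carries its methyl group, C7 still carries its own, and N9 holds the former H2 and the pyridine ring.

Following H2 along the path takes two conventions. For the numbers that come, unless the sentence names something else, read every energy as electronic energy at B3LYP-D3(BJ)/def2-SVP in the gas phase and every barrier as measured from the minimum at the reactant end of the path. For the bonds, the charges are IAO charges and the bond orders are of Wiberg's kind, in the IAO basis. The atoms to look at are H2, C2 and N9: 25% into the stretch of the path in which the bonds change, the electronic energy at B3LYP-D3(BJ)/def2-SVP in the gas phase stands at 16.4 kcal/mol above the minimum at the reactant end of the path; H2-N9 is 1.62 Å long (bond order 0.15), H2-C2 is 1.14 Å long (0.76).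

Where does the transition state lie? 43% of the stretch of the path in which the bonds change lies before the transition state. The path has a single stage.

And how does that transition state rank by the bonds that form and break? Early or late is judged here by the bond orders: on average the two forming and breaking bonds have come 52% of their way at the transition state (early under 40%, late over 60%), which makes it central; the place on the way, in per cent of the stretch, is a second measure.

How high is the barrier to it? The calculation gives a 25.0 kcal/mol barrier above the minimum at the reactant end of the path, in electronic energy at B3LYP-D3(BJ)/def2-SVP in the gas phase. Beside it stands a 29.1 kcal/mol barrier above the minimum at the reactant end of the path, in electronic energy at ωB97M-V/def2-TZVP//B3LYP-D3(BJ)/def2-SVP in the gas phase.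

H2-C2 and H2-N9 remain the bonds to read. Back at H2, with C2 and N9 in view once more: 73% into the stretch of the path in which the bonds change, the electronic energy at B3LYP-D3(BJ)/def2-SVP in the gas phase stands at 14.4 kcal/mol above the minimum at the reactant end of the path; H2-N9 is 1.04 Å long (bond order 0.78), H2-C2 is 1.77 Å long (0.10).

From the point at 73% of that stretch the energy has 10.2 kcal/mol yet to fall to the minimum at the product end of the path. The step comes with a reaction energy of 4.2 kcal/mol between the minima at the two ends of the path, in electronic energy at B3LYP-D3(BJ)/def2-SVP in the gas phase.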